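What could the forecaster see, and what was hidden from it? It saw two reactants, `[CH2:3]=[CH2:8]` and `C=[C:2](C)[C:7](=O)NN`, and one product, `C=[C:2](C)[CH2:3][CH2:8][C:7](=O)NN`. It was told which bonds change, and it saw no number of the calculation.

The drawn structures say this much. In the reactant C2 carries a methyl group and a methylene group, and it is bonded to the carbonyl carbon C7, which bears the hydrazide nitrogen. In the product the two carbons of the alkene stand between them. C8-C7 forms, C3-C2 forms, and C7-C2 breaks. The four reacting atoms make a ring of four at the saddle point.

How high should such a barrier be? The forecaster reasoned that a ring of four carbons exchanging four electrons would find no favourable overlap. It expected a cost like that of cleaving an unactivated carbon-carbon single bond by heat alone. The forecaster thought that the neighbouring double bond at C2 and the hydrazide nitrogen at C7 would soften this only slightly.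

Where would the saddle point lie? The forecaster pictured it in the middle of the transformation, with both new bonds expected to be long. It reasoned that C3-C2 should be the shorter of the two, because the vinylic carbon would engage the alkene more readily than the carbonyl carbon would.

What has to be known next is the geometry. The calculation gives 1.65 Å for C8-C7 and 2.03 Å for C3-C2 and 1.63 Å for C7-C2 at the transition state. On the two new bonds: C8-C7 at the transition state, 1.65 Å, is shorter than C3-C2, 2.03 Å. The forecaster's guess that C3-C2 would be the shorter does not hold.

Lengths alone say nothing of how much bonding there is, and that needs a definition: the bond orders are of Wiberg's kind, in the IAO basis and the charges are IAO charges, at B3LYP-D3(BJ)/def2-SVP on the data set's geometries. With that in hand the calculation finds C8-C7 with a bond order of 0.75 at the transition state and C3-C2 with a bond order of 0.39. It also finds C7-C2 with a bond order of 0.79 and C8-C3 with a bond order of 1.14. On the share of each change: C8-C7 has made 79% of its change in bond order, C3-C2 has made 38% of its change in bond order, and C7-C2 has made 19% of its change in bond order. On the average: the three forming and breaking bonds have made 45% of their change in bond order on average.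

Where does the charge sit in this ring? The calculation finds C7 with a charge of 0.36 e and C8 with a charge of -0.31 e, beside C2 with a charge of 0.00 e and C3 with a charge of -0.11 e.

Now the energies, and a sceptic asks whose they are and how they are counted. On the convention: the level is B3LYP-D3/TZVP in the gas phase and the energies are given in electronic energy, unless something else is named; a barrier is counted from the separate reactants, each as the data set optimised it on its own. The RGD1 data set reports no path followed from this saddle point at a DFT level; it assigned the saddle point to this reaction with a trained classifier; the energies, at B3LYP-D3/TZVP, are the set's own, and the bond orders and charges are ours, at B3LYP-D3(BJ)/def2-SVP on the set's geometries.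

How high is the climb? The calculation gives a barrier of 77.0 kcal/mol in electronic energy at B3LYP-D3/TZVP in the gas phase (above the separate reactants, each as the data set optimised it on its own). What does the exchange of bonds yield? The calculation gives a reaction energy in electronic energy at B3LYP-D3/TZVP in the gas phase (between the molecules of the two sides, each as the data set optimised it on its own) that comes to -23.8 kcal/mol. For the way back it gives a reverse barrier of 100.8 kcal/mol in electronic energy at B3LYP-D3/TZVP in the gas phase (above the product as the data set optimised it on its own).

The verdicts come item by item. On the barrier: the blind forecast of 75.0 kcal/mol for the barrier in electronic energy at B3LYP-D3/TZVP in the gas phase (above the separate reactants, each as the data set optimised it on its own) came out 2.0 kcal/mol too low, which counts as a hit. On the place of the saddle point: the blind forecast that the transition state would be central holds: the transition state is central. On the bond to the carbonyl carbon: the blind forecast of 2.30 Å for C8-C7 at the transition state came out 0.65 Å too long. On the bond to the vinylic carbon: the forecast of 2.15 Å for C3-C2 came out 0.12 Å too long, which counts as a hit.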